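`CO[C:6]1=[CH:2][CH2:3][O:9][S@:5](=O)[CH2:7]1>>CO[C:6]([CH:2]=[CH2:3])=[CH2:7].O=[S:5]=[O:9]`

`O=[S@@:5]1[CH2:7][CH:6]=[CH:2][CH2:3][O:9]1>>O=[S:5]=[O:9].[CH2:7]=[CH:6][CH:2]=[CH2:3]`

As drawn, from left to right, either reaction is a retro-hetero-Diels-Alder loss of sulfur dioxide from a sultine to a diene.

Single change between the two: the methoxy member has a methoxy group on C6, the hydrogen member has a hydrogen there. Each reactant is a six-membered ring running C6, C2, C3, O9, S5, C7, with a double bond between C6 and C2 and one further oxygen doubly bonded to S5, outside the ring. Two bonds break, C7-S5 and C3-O9. C6-C2 drops to a single bond, C7-C6 and C2-C3 each rise to a double bond, and O9-S5 rises to a double bond as well. C6 is an end of neither breaking bond; it sits right next to C7, which is an end of C7-S5. Products: sulfur dioxide, holding S5 and O9, plus a diene chain C7, C6, C2, C3, which is butadiene for the hydrogen member and carries the methoxy group on C6 for the methoxy member.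

The two barriers have the same kind of zero: the reactant at its lowest located minimum; a gap is called only where it is larger than 1.0 kcal/mol; the barriers are given in electronic energy, in the gas phase; no structure is optimised anew for either level: the geometries are those of B3LYP-D3(BJ)/def2-SVP.

At B3LYP/def2-SVP one finds a barrier of 19.3 kcal/mol for the methoxy member and of 21.9 kcal/mol for the hydrogen member: the two lie 2.6 kcal/mol apart, and the methoxy member has the lower barrier.

For the methoxy member the barrier at B3LYP-D3(BJ)/def2-SVP is 17.9 kcal/mol, for the hydrogen member it is 21.5 kcal/mol: the two lie 3.6 kcal/mol apart, and the methoxy member has the lower barrier.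

With the change of level the methoxy member's barrier moves by -1.4 kcal/mol and the hydrogen member's by -0.4 kcal/mol: the gap (the hydrogen member's barrier less the methoxy member's) goes from +2.6 kcal/mol to +3.6 kcal/mol and so moves by 1.0 kcal/mol.

Over 240 counted pairs, made of 221 reactions of this class, a gap moves by 0.2 kcal/mol in the median where a barrier moves by 0.4 kcal/mol (sizes alone), and by 0.6 kcal/mol or less in eight pairs of ten; counted over the 113 pairs whose gap is called at B3LYP/def2-SVP: the same order at B3LYP-D3(BJ)/def2-SVP in 105, the other order in none, too close to call in 8; this pair is one of those counted.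

If a further pair of this class is in question, the gap at B3LYP/def2-SVP carries over to B3LYP-D3(BJ)/def2-SVP as it is, within 0.6 kcal/mol in eight cases of ten; a barrier by itself moves by 0.4 kcal/mol in the median, at least twice as far as a gap (0.2 kcal/mol); these numbers are on the change of level alone, not on how true either level is.

This pair's own move of the gap, 1.0 kcal/mol, lies beyond the 0.6 kcal/mol that covers eight cases of ten; and the order stands: the lower barrier is the methoxy member's at B3LYP/def2-SVP and at B3LYP-D3(BJ)/def2-SVP.

How often such an estimate holds was counted on some computed cases of the class; for further cases it may hold less often.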